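Look with me at what sits around the reacting atoms in `C[C@@H:6]1[CH:8]=[C:3]([N+](=O)[O-])[CH2:4][N:7]=[N:5]1>>C/[CH:6]=[CH:8]/[C:3]([N+](=O)[O-])=[CH2:4].[N:7]#[N:5]`. The ring as drawn has six members. C6 carries a methyl group and is bonded to N5. C4 is a methylene bonded to N7, and the nitro group stands on C3, right next to C4. What has to change? C6-N5 and C4-N7 break, N7-N5 rises to a triple bond, C6-C8 and C3-C4 each rise to a double bond, and C8-C3 drops to a single bond. The step drawn here, read from left to right, is a retro-Diels-Alder loss of dinitrogen from a 3,6-dihydropyridazine to a diene.

What should you expect from these structures? The forecaster reasoned that the extra nitrogen-nitrogen pi bond of dinitrogen would make the reaction strongly favourable. The forecaster thought that the nitro group should lower the product further by conjugation with the new diene. And the barrier? The forecaster judged that a ring of this kind should expel dinitrogen easily. The forecaster reasoned that the large driving force would make the transition state early. The nitro group was expected to help loosen the bond at C4 by accepting electron density.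

So how high is the climb? The level is ωB97M-V/def2-TZVP//B3LYP-D3(BJ)/def2-SVP in the gas phase and the energies are given in electronic energy, unless something else is named; a barrier is counted from the reactant at its lowest located minimum. For this saddle point the calculation gives a 10.1 kcal/mol barrier in electronic energy above the reactant at its lowest located minimum at ωB97M-V/def2-TZVP//B3LYP-D3(BJ)/def2-SVP in the gas phase. The blind forecast of 27.0 kcal/mol for the barrier in electronic energy above the reactant at its lowest located minimum at ωB97M-V/def2-TZVP//B3LYP-D3(BJ)/def2-SVP in the gas phase was 16.9 kcal/mol too high.

Now put in the zero-point energy. That brings you to an 8.4 kcal/mol barrier in electronic energy with zero-point energy above the reactant at its lowest located minimum at ωB97M-V/def2-TZVP//B3LYP-D3(BJ)/def2-SVP in the gas phase. The enthalpy of activation is the enthalpy difference between the saddle point and the reactant: electronic energy plus zero-point energy, thermal energy and the pressure-volume term. For this step you have an 8.6 kcal/mol barrier in enthalpy above the reactant at its lowest located minimum at ωB97M-V/def2-TZVP//B3LYP-D3(BJ)/def2-SVP in the gas phase. Take free energy next, with every vibration treated as harmonic. You arrive at an 8.5 kcal/mol barrier in free energy (harmonic, 1 atm) above the reactant at its lowest located minimum at ωB97M-V/def2-TZVP//B3LYP-D3(BJ)/def2-SVP in the gas phase. And what of the treatment of the low modes? Here you get an 8.3 kcal/mol barrier in free energy (low modes after Grimme, 1 atm) above the reactant at its lowest located minimum at ωB97M-V/def2-TZVP//B3LYP-D3(BJ)/def2-SVP in the gas phase. Last in this line comes the standard state. The step then shows an 8.3 kcal/mol barrier in free energy (low modes after Grimme, 1 M) above the reactant at its lowest located minimum at ωB97M-V/def2-TZVP//B3LYP-D3(BJ)/def2-SVP in the gas phase.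

Where does the step lead? The two ends of the path are linked by a reaction energy in electronic energy between the minima at the two ends of the path at ωB97M-V/def2-TZVP//B3LYP-D3(BJ)/def2-SVP in the gas phase that comes to -36.5 kcal/mol. Now read the same two ends with the geometry method alone. Here you have a reaction energy in electronic energy between the minima at the two ends of the path at B3LYP-D3(BJ)/def2-SVP in the gas phase that comes to -32.3 kcal/mol. Then let dinitrogen and the diene part and relax. You are left with a reaction energy in electronic energy between the separate, relaxed molecules of the two sides at ωB97M-V/def2-TZVP//B3LYP-D3(BJ)/def2-SVP in the gas phase that comes to -34.3 kcal/mol. The blind forecast of -55.0 kcal/mol for the reaction energy in electronic energy between the separate, relaxed molecules of the two sides at ωB97M-V/def2-TZVP//B3LYP-D3(BJ)/def2-SVP in the gas phase was 20.7 kcal/mol too low.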